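Problem. The carbamic acid `C=C(N)N(N)C(=O)O` falls apart into two molecules: `C=[C:7](N)[N:1](N)[C:6](=O)[OH:8]>>C=[C:7](N)[OH:8].N[N:1]=[C:6]=O`. How high is the barrier of this step, and what is its reaction energy? The convention for the answer: unless something else is named, an energy here is an electronic energy at B3LYP-D3/TZVP in the gas phase, and a barrier is counted from the reactant as the data set optimised it on its own. The energies are the RGD1 data set's own, at B3LYP-D3/TZVP; the set assigned the saddle point to this reaction with a trained classifier and reports no path followed from it at a DFT level; bond orders and charges are ours, at B3LYP-D3(BJ)/def2-SVP on the data set's geometries.

Which bonds change? In the reactant N1 carries three groups: an amino group, the carboxyl carbon C6 and the vinyl carbon C7. C6 holds the hydroxyl oxygen O8. In the products O8 sits on C7, and N1 keeps C6 and the amino group. So C7-O8 forms, N1-C7 breaks and C6-O8 breaks, and N1-C6 rises to a double bond. The hydrogen stays on O8 throughout.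

What kind of transition state does this ask for? The four atoms N1, C6, O8 and C7 are the ones that change partners. N1 is bonded to both carbons, and O8 hangs on one carbon and reaches for the other, so at the saddle point these four atoms close a ring of four.

How high should such a ring stand? The forecaster reasoned that a four-centre shift in a neutral closed-shell molecule would be cramped and orbitally unfavourable, so that the barrier should be high. It expected some relief from the amino group on C7, whose lone pair could help that carbon take up the oxygen and release the nitrogen. It also expected the amino group on N1 to help with the developing double bond, and the carbonyl oxygen on C6 was thought to hold charge as the hydroxyl leaves. The forecaster concluded that the barrier should lie below the worst cases of its kind.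

For this case the calculation gives a barrier of 73.2 kcal/mol in electronic energy at B3LYP-D3/TZVP in the gas phase (above the reactant as the data set optimised it on its own). On the height, then: the blind forecast of 42.0 kcal/mol for the barrier in electronic energy at B3LYP-D3/TZVP in the gas phase (above the reactant as the data set optimised it on its own) came out 31.2 kcal/mol too low.

Where do the two carbon-oxygen bonds stand at the saddle point? The forecaster expected both to be stretched to an intermediate length. It reasoned that the carbonyl carbon would be reluctant to let go, so that the breaking bond should be the shorter of the two.

The calculated geometry has 1.98 Å for C7-O8 and 2.27 Å for N1-C7 and 1.48 Å for C6-O8 at the transition state. For the new bond, the forecast of 1.95 Å for C7-O8 came out 0.03 Å too short, which counts as a hit. For the bond to the carboxyl carbon, the forecast of 1.85 Å for C6-O8 came out 0.37 Å too long.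

How far has each bond changed? A word on the measures: the charges are IAO charges and the bond orders are of Wiberg's kind, in the IAO basis, at B3LYP-D3(BJ)/def2-SVP on the data set's geometries. By these measures N1-C7 has made 82% of its change in bond order at the transition state, while C7-O8 has made 28% of its change in bond order and C6-O8 has made 26% of its change in bond order. The calculation also finds N1-C6 with a bond order of 1.46. In bond orders, the bond order of C6-O8 at the transition state, 0.79, is larger than that of N1-C7, 0.19. The spread among the bonds is expressed by a synchronicity of 0.59 at the transition state.

How is the charge laid out around the ring? The calculation puts a charge of 0.32 e on C7 at the transition state and a charge of -0.37 e on N1. Across the other pair it gives a charge of 0.49 e on C6 and a charge of -0.47 e on O8.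

What does the product side cost? One molecule has become two, the enol `C=C(N)O` and the isocyanate `NN=C=O`. The calculation gives a reaction energy of 27.9 kcal/mol in electronic energy at B3LYP-D3/TZVP in the gas phase (between the molecules of the two sides, each as the data set optimised it on its own). For the back reaction it gives a 45.3 kcal/mol reverse barrier in electronic energy at B3LYP-D3/TZVP in the gas phase (above the separate products, each as the data set optimised it on its own).

Answer: a barrier of 73.2 kcal/mol in electronic energy at B3LYP-D3/TZVP in the gas phase (above the reactant as the data set optimised it on its own); a reaction energy of 27.9 kcal/mol in electronic energy at B3LYP-D3/TZVP in the gas phase (between the molecules of the two sides, each as the data set optimised it on its own).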